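Start with what hangs on the reacting atoms in `C=[C-:4][N+:6]([C:1](=C)C)=[C:5](C)C>>C=[C:4]([C:1](=C)C)[N:6]=[C:5](C)C`. C4 bears a methylene end through a double bond, carries the formal negative charge, and has N6 as its only other neighbour. N6 carries the formal positive charge and has three neighbours: C4, C1 and C5, which is joined to it by a double bond. C1 bears a methyl group and a second methylene end through a double bond. C5 bears two methyl groups. A carbon-carbon bond forms and a carbon-nitrogen bond breaks: this step and the other members of its class, steps that start from one molecule, taken from a public data set and computed anew, share this pattern of bonds. The class takes in which changing bonds share an atom and leaves out all else in a structure; in size the members go up to 10 non-hydrogen atoms.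

The reactant is one open-chain molecule of eight carbons and one nitrogen, with opposite formal charges on the neighbouring atoms C4 and N6. C4 and C1 are both bonded to N6 and have no bond to each other. In the step, C4-C1 forms and C1-N6 breaks: C1 changes its partner from N6 to C4 and keeps its methyl group and methylene end. New in the product `C=[C:1](C)[C:4](=C)[N:6]=[C:5](C)C`: C4 bears C1, N6 and its methylene end and has lost its formal charge, while N6 is neutral with two neighbours, C4 and C5. The new C4-C1 bond joins the two carbons that bear the methylene ends.

The two barriers told here count from the minimum at the reactant end of the path; in this class one molecule passes through the saddle point; all at B3LYP-D3(BJ)/def2-SVP in the gas phase, the geometries and harmonic frequencies too. The energy that vibrations keep at absolute zero, the zero-point energy, differs between starting point and saddle point: that difference is added to the electronic barrier. This step's barrier goes from 28.3 kcal/mol in electronic energy to 26.2 kcal/mol with zero-point energy: by -2.1 kcal/mol. The class is counted over 135 steps: their median correction is -1.7 kcal/mol, and four in five of them fall between -2.8 kcal/mol and -1.0 kcal/mol; the step told here lies inside that range. A margin of 1.1 kcal/mol around the electronic barrier less 1.7 kcal/mol took in at least four in five of these steps: keep it for a further step. 28.3 kcal/mol less 1.7 kcal/mol leaves 26.6 kcal/mol; computed: 26.2 kcal/mol; the gap, 0.4 kcal/mol, lies inside the margin.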